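Notes on one step, for my own later use. Start at the reactant end of the path, with every bond as drawn: `CC[n:8]1[n:3][c:4](-c2cccc(C(F)(F)F)c2)[o:5][c:1]1=O>>CC[N-:8][N+:3]#[C:4]c1cccc(C(F)(F)F)c1.O=[C:1]=[O:5]`. The step drawn here, read from left to right, is a loss of carbon dioxide from a 1,3,4-oxadiazol-2(3H)-one to a nitrile imine.

The reactant `CC[n:8]1[n:3][c:4](-c2cccc(C(F)(F)F)c2)[o:5][c:1]1=O` has one five-membered ring, built from two nitrogens, two carbons and one oxygen, and a substituted phenyl ring hangs off it. Walk round the ring by label. N8 carries the ethyl group and is bonded to N3 and C1. N3 carries no substituent and is bonded to C4. C4 carries the aryl group and is bonded to O5. O5 carries no substituent and is bonded to C1. C1 closes the ring back to N8 and also carries the carbonyl oxygen, which stands outside the ring and has no label of its own. The aryl group is a phenyl ring with a trifluoromethyl group meta to the carbon bonded to C4. That group therefore sits on the aryl ring, away from the ring atoms of the reactant.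

Now the changes. Two bonds break, C4-O5 and N8-C1, and none forms. Cutting those two opens the ring and separates it into two fragments. One fragment is C1 with O5 and the carbonyl oxygen, which is `O=[C:1]=[O:5]`, carbon dioxide. C1-O5 rises to a double bond, so C1 ends as the centre of two double bonds to oxygen.

The other fragment is the nitrile imine `CC[N-:8][N+:3]#[C:4]c1cccc(C(F)(F)F)c1`. It is an open chain: the ethyl group on N8, then N3, then C4, then the aryl group. Both substituents stay where they were, the ethyl group on N8 and the aryl group on C4. N3 and N8 stay bonded to each other. As drawn, C4 and N3 are joined by a triple bond, N3 bears a positive formal charge and N8 a negative one, so the chain is neutral overall.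

Keep a tally of neighbours. C4 has three in the reactant and two in the nitrile imine. N8 has three in the reactant and two in the nitrile imine. C1 has three in the reactant and two in carbon dioxide. N3 has two at both ends.

At B3LYP-D3(BJ)/def2-SVP in the gas phase: electronic energies, counted from the minimum at the reactant end of the path; a bond's progress is the share made of its change in Wiberg bond order between the path's two ends. 55.4 kcal/mol is the barrier, +42.7 kcal/mol the reaction energy. At the saddle point C4-O5 measures 2.47 Å (bond order 0.12) and N8-C1 measures 1.67 Å (bond order 0.61). The 98 steps of its class, computed alike, have a median of 69% for how far the two breaking bonds have come at the saddle point, and eight of ten lie between 68% and 70%; here it is 68% on the mean: this step lies at the lower edge of that span, within a point of its end. These steps split at their median reaction energy, +38.4 kcal/mol: the less uphill half has its saddle points at a median of 70%, the other half at 68%: 2 points apart, the less uphill half the further along, but step by step the tie is weak (a correlation of -0.44 between reaction energy and progress; short of -0.50): in this class the two halves do not part clearly; this step is of the more uphill half. Three classes computed alike, in the order of their median reaction energies, each with that median and with the median of how far the bonds have come at its saddle points: a 1,3-dipolar cycloaddition of a nitrile ylide to a nitrile, 37 steps: -58.2 kcal/mol, 23%; a ring closure of an N-acyl nitrile imine to a 1,3,4-oxadiazole, 101 steps: -31.7 kcal/mol, 16%; this step's class, 98 steps: +38.4 kcal/mol, 69%. Over the steps of this step's class the bond in C4-O5's place is the further along at the saddle point in 99 of every 100, the one in N8-C1's place in 0; in 1 the two are level or no call can be made; in this step C4-O5 is the further along. In this step's class the bonds have come within one point of the class's median in eight of ten or more of the steps: so much to allow for on a next step of the class. At the more reliable ωB97M-V/def2-TZVP the median reaction energy for the ring closure of an N-acyl nitrile imine to a 1,3,4-oxadiazole would be about -41 kcal/mol in place of -31.7 kcal/mol.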